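`Cl[C:8]([CH:9]=[C:2]=[O:10])=[O:4].CC(C)(C)[CH:3]=[O:5]>>CC(C)(C)[C@H:3]1[O:4][C:8](Cl)=[CH:9][C:2](=[O:10])[O:5]1`

`Cl[C:8]([CH:9]=[C:2]=[O:10])=[O:4].[CH2:3]=[O:5]>>Cl[C:8]1=[CH:9][C:2](=[O:10])[O:5][CH2:3][O:4]1`

Taken from left to right as drawn, the one reaction is a [4+2] cycloaddition of an alpha-oxoketene with a carbonyl compound to a 1,3-dioxin-4-one and so is the other.

One group separates the two drawings: the tert-butyl member has a tert-butyl group on C3, and the hydrogen member has a hydrogen atom in that place. The left-hand side of each reaction holds two molecules. The alpha-oxoketene is the same in both: C8 bears chlorine and a double bond to O4, and C9 joins C8 to the ketene carbon C2, which carries O10. Its partner is a carbonyl compound with C3 double-bonded to O5: an aldehyde with the tert-butyl group on C3 in the tert-butyl member, and a molecule with two hydrogens on C3 in the hydrogen member. The right-hand side of each reaction holds one molecule, a six-membered ring running through C3, O4, C8, C9, C2 and O5. Two bonds are new there, O4-C3 and C2-O5, and no pair of atoms has lost its bond. C3-O5, O4-C8 and C9-C2 each drop to a single bond, and C8-C9 rises to a double bond. The changed group sits on C3 on both sides, directly on an atom whose bonds change: on the carbonyl carbon at the left, and on the ring carbon between O4 and O5 at the right.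

Lower means further towards the negative; at 1.0 kcal/mol or less apart, two reaction energies are too close to call; in the solvent model no structure is relaxed again: reactants and products stand as optimised in the gas phase; what is compared throughout is the electronic reaction energy at B3LYP-D3(BJ)/def2-SVP; for both members the reaction energy is taken between the separate, relaxed molecules of the two sides, right-hand side less left-hand side. For the reaction energy in the gas phase the calculation returns -23.2 kcal/mol for the tert-butyl member and -24.5 kcal/mol for the hydrogen member; the difference comes to 1.3 kcal/mol, and the lower value belongs to the hydrogen member. Taken in a conductor-like polarizable continuum model of toluene, the reaction energy is -22.0 kcal/mol in the tert-butyl member's case and -24.1 kcal/mol in the hydrogen member's, so that the hydrogen member lies 2.1 kcal/mol lower. The hydrogen member's reaction energy less the tert-butyl member's equals the energy of an exchange on paper, in which the hydrogen member's reaction runs forwards and the tert-butyl member's backwards. From the gas phase to the conductor-like model of toluene, +1.2 kcal/mol is the shift of the tert-butyl member's reaction energy and +0.4 kcal/mol that of the hydrogen member's; the difference was -1.3 kcal/mol and becomes -2.1 kcal/mol: a change of 0.8 kcal/mol. The count for this class covers 824 pairs built from 468 reactions: a reaction energy shifts by 0.9 kcal/mol in the median, a difference by 0.3 kcal/mol (sizes only); eight in ten differences change by 0.6 kcal/mol at most; for the 551 pairs that can be ranked in the gas phase, the ranking in the conductor-like model of toluene is the same in 524, reversed in none and too close to call in 27; this pair is part of that count. For a pair of the class that was not counted, the difference in the gas phase serves as the estimate in the conductor-like model of toluene, to within 0.6 kcal/mol eight times out of ten; of the 551 ranked pairs the ranking survives in 524; for a single reaction energy the median shift is 0.9 kcal/mol, two times the difference's 0.3 kcal/mol or more; the counts compare one setting with the other and give no verdict on the continuum model. The rule, applied to this pair, misses by 0.8 kcal/mol, outside the 0.6 kcal/mol allowed; the hydrogen member stays the lower member, in the gas phase and in the conductor-like model of toluene.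

How often such an estimate holds was counted on some computed cases of the class; for further cases it may hold less often.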